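How high is the barrier when the tert-butyl radical meets the substrate in `[C:7]1(=[CH2:2])[C@@H](c2ccc(OC)cc2OC1=O)CCCC.C[C:8](C)C>>C(CCC)[C@H]1[C:7](C(Oc2c1ccc(c2)OC)=O)[CH2:2][C:8](C)(C)C`?

Look at the drawing first. C2 is a methylene carbon, with two hydrogens and a double bond to C7. C7 is a ring carbon. It carries the carbonyl carbon of the ring ester on one side and, on the other, the ring carbon that bears the butyl group. C8, the radical centre, holds three methyl groups. The drawing shows an addition of a carbon radical to the methylene carbon of an alkene that bears a carbonyl group. One bond forms, C2-C8, and C2-C7 becomes a single bond, which leaves the radical on C7.

Now think as the forecaster did. The forecaster reasoned that the tert-butyl radical was strongly nucleophilic and the alkene electron-poor. It expected charge transfer from the radical into the alkene to stabilise the transition state. The forecaster reasoned that a tertiary radical on C7, delocalised into the ester group, would make the step strongly exothermic. It expected an early transition state with C2-C8 long. The forecaster pictured the two partners bound by dispersion between the radical and the large ring system. It expected part of that attraction to be given up at the transition state. That loss should come on top of the intrinsic barrier.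

Now the transition state. The computed structure has C2-C8 of length 2.38 Å in the transition state and C2-C7 at 1.35 Å in the transition structure. Beside them stands C2-C7 at 1.33 Å at the reactant end of the path. The blind forecast of 2.36 Å for C2-C8 at the transition state turned out 0.02 Å too short. The other side of the step has C2-C8 measuring 1.56 Å at the path's end and C2-C7 at 1.49 Å at the path's product end.

That brings us to your question. Gas-phase electronic energy is meant, counted from the partners' complex. The source of both energies and geometries is OrbMol v2, which is a neural network potential. The computation returns a 3.6 kcal/mol barrier. The blind forecast of 6.0 kcal/mol for the barrier lay 2.4 kcal/mol too high. The energy of the whole step comes to a -27.2 kcal/mol reaction energy, from start to end of the path. The barrier counts from a single arrangement and conformer of the partners, and a lower one is not ruled out. The potential approximates ωB97M-V/def2-TZVPD.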